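A synthetic chemist looks at the drawing first: `[CH2:5]=[CH:7][CH:2]=[CH2:8].N#C/[CH:1]=[CH:4]\C#N>>N#C[C@H:1]1[CH2:5][CH:7]=[CH:2][CH2:8][C@H:4]1C#N`. C1 and C4 each carry one cyano group, and these two carbons are joined by the double bond of `N#C/[CH:1]=[CH:4]\C#N`. The methylene ends C5 and C8 of `[CH2:5]=[CH:7][CH:2]=[CH2:8]` carry hydrogens alone, and the inner carbons C7 and C2 sit next to them. As drawn, from left to right, this step is a Diels-Alder reaction. Two bonds form, C5-C1 and C8-C4. C1-C4 drops to a single bond, C5-C7 and C2-C8 each drop to a single bond, and C7-C2 rises to a double bond. The transition state here is exo, with cyano as the reference group, and its reacting atoms form a ring of six atoms.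

How high is the pass to this ring, and which number deserves the name barrier? The level is ωB97M-V/def2-TZVP//B3LYP-D3(BJ)/def2-SVP in the gas phase and the energies are given in electronic energy, unless something else is named; a barrier is counted from the separated molecules. For this exo saddle point the calculation finds a barrier of 17.2 kcal/mol in electronic energy above the separated molecules at ωB97M-V/def2-TZVP//B3LYP-D3(BJ)/def2-SVP in the gas phase.

What happens to that figure when the vibrations come in? Next in line stands a barrier of 19.2 kcal/mol in electronic energy with zero-point energy above the separated molecules at ωB97M-V/def2-TZVP//B3LYP-D3(BJ)/def2-SVP in the gas phase. Then comes a barrier of 18.3 kcal/mol in enthalpy above the separated molecules at ωB97M-V/def2-TZVP//B3LYP-D3(BJ)/def2-SVP in the gas phase. The figure a planner of reactions often asks for is the free energy, and here the step has a barrier of 31.3 kcal/mol in free energy (harmonic, 1 atm) above the separated molecules at ωB97M-V/def2-TZVP//B3LYP-D3(BJ)/def2-SVP in the gas phase.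

The soft vibrations can be handled another way. The treatment of low modes after Grimme places each vibration's entropy between that of a harmonic oscillator and that of a free rotor, the softer the vibration the closer to the rotor, while zero-point energy and enthalpy stay harmonic. That treatment gives a barrier of 31.7 kcal/mol in free energy (low modes after Grimme, 1 atm) above the separated molecules at ωB97M-V/def2-TZVP//B3LYP-D3(BJ)/def2-SVP in the gas phase.

And the standard state? The harmonic treatment now gives a barrier of 29.4 kcal/mol in free energy (harmonic, 1 M) above the separated molecules at ωB97M-V/def2-TZVP//B3LYP-D3(BJ)/def2-SVP in the gas phase. The Grimme treatment gives a barrier of 29.8 kcal/mol in free energy (low modes after Grimme, 1 M) above the separated molecules at ωB97M-V/def2-TZVP//B3LYP-D3(BJ)/def2-SVP in the gas phase.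

Now keep the structures as they are and change the method behind the energy. With the saddle point and the minima on both sides kept as optimised at B3LYP-D3(BJ)/def2-SVP, the barrier in electronic energy above the separated molecules in the gas phase comes to 11.7 kcal/mol at B3LYP-D3(BJ)/def2-SVP, 14.2 kcal/mol at M06-2X/6-311+G(d,p), 11.3 kcal/mol at PBE0-D3(BJ)/def2-TZVP, 18.2 kcal/mol at ωB97X-D/def2-TZVP and 17.2 kcal/mol at ωB97M-V/def2-TZVP. Set against the level that produced the geometries, going from B3LYP-D3(BJ)/def2-SVP to M06-2X/6-311+G(d,p)//B3LYP-D3(BJ)/def2-SVP, in electronic energy in the gas phase, raises the barrier, counted from the separated molecules, by 2.5 kcal/mol. In the same comparison, going from B3LYP-D3(BJ)/def2-SVP to PBE0-D3(BJ)/def2-TZVP//B3LYP-D3(BJ)/def2-SVP, in electronic energy in the gas phase, moves the barrier, counted from the separated molecules, by 0.4 kcal/mol, which counts as about the same. Finally, going from B3LYP-D3(BJ)/def2-SVP to ωB97X-D/def2-TZVP//B3LYP-D3(BJ)/def2-SVP, in electronic energy in the gas phase, raises the barrier, counted from the separated molecules, by 6.5 kcal/mol.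

Past the saddle point lies the ring `N#C[C@@H]1CC=CC[C@@H]1C#N`. The step has a -48.0 kcal/mol reaction energy in electronic energy between the minima at the two ends of the path at ωB97M-V/def2-TZVP//B3LYP-D3(BJ)/def2-SVP in the gas phase. The path shows a -43.0 kcal/mol reaction energy in electronic energy between the minima at the two ends of the path at B3LYP-D3(BJ)/def2-SVP in the gas phase.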